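`CO[C@@]1(C)C[C@@H:9]2[C:5](=O)[O:4][C@H:2]1[CH:1]=[CH:6]2`

A: The bonds at stake are C9-C5 and C2-O4 in `CO[C@@]1(C)C[C@@H:9]2[C:5](=O)[O:4][C@H:2]1[CH:1]=[CH:6]2>>O=[C:5]=[O:4].CO[C@@]1(C)C[CH:9]=[CH:6][CH:1]=[CH:2]1`. Both break, and none forms.

B: Where do the atoms of the bridge go?

A: C5 keeps O4 and its carbonyl oxygen, and these three atoms leave as `O=[C:5]=[O:4]`. O4-C5 rises to a double bond. What remains is a ring of six carbons, one bearing the methoxy and methyl groups: `CO[C@]1(C)C=CC=CC1`.

B: And the double bond between C6 and C1?

A: C6-C1 drops to a single bond, C9-C6 rises to a double bond, and C1-C2 rises to a double bond. As drawn, from left to right, this step is a retro-Diels-Alder loss of carbon dioxide from the bicyclic adduct of a 2-pyrone and an alkene.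

B: Then the open questions. How high does the saddle point stand above the reactant? Which number do we quote as the barrier, and how much of it hangs on the kind of energy or the level of theory?

A: The convention comes first. What follows is electronic energy at ωB97M-V/def2-TZVP on geometries from B3LYP-D3(BJ)/def2-SVP in the gas phase, with each barrier counted from the reactant at its lowest located minimum, wherever nothing else is named. On that footing the step faces a barrier of 39.9 kcal/mol above the reactant at its lowest located minimum, in electronic energy at ωB97M-V/def2-TZVP//B3LYP-D3(BJ)/def2-SVP in the gas phase.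

B: Go through the kinds of energy, starting from that bare value. Zero-point energy?

A: The step then shows a barrier of 37.3 kcal/mol above the reactant at its lowest located minimum, in electronic energy with zero-point energy at ωB97M-V/def2-TZVP//B3LYP-D3(BJ)/def2-SVP in the gas phase.

B: Enthalpy?

A: Here the calculation finds a barrier of 37.7 kcal/mol above the reactant at its lowest located minimum, in enthalpy at ωB97M-V/def2-TZVP//B3LYP-D3(BJ)/def2-SVP in the gas phase.

B: And free energy, with every mode harmonic?

A: That one comes to a barrier of 36.9 kcal/mol above the reactant at its lowest located minimum, in free energy (harmonic, 1 atm) at ωB97M-V/def2-TZVP//B3LYP-D3(BJ)/def2-SVP in the gas phase.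

B: With the low modes treated differently?

A: The treatment after Grimme gives a barrier of 37.0 kcal/mol above the reactant at its lowest located minimum, in free energy (low modes after Grimme, 1 atm) at ωB97M-V/def2-TZVP//B3LYP-D3(BJ)/def2-SVP in the gas phase.

B: What is the standard state doing in these labels?

A: A free energy for dissolved species refers each of them to a fixed reference concentration, and that reference is its standard state. On the molar scale the harmonic route ends at a barrier of 36.9 kcal/mol above the reactant at its lowest located minimum, in free energy (harmonic, 1 M) at ωB97M-V/def2-TZVP//B3LYP-D3(BJ)/def2-SVP in the gas phase. The Grimme route ends at a barrier of 37.0 kcal/mol above the reactant at its lowest located minimum, in free energy (low modes after Grimme, 1 M) at ωB97M-V/def2-TZVP//B3LYP-D3(BJ)/def2-SVP in the gas phase.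

B: Now keep the geometries and change the level. What does each give?

A: The barrier in electronic energy above the reactant at its lowest located minimum in the gas phase, always with the saddle point and the minima on both sides as optimised at B3LYP-D3(BJ)/def2-SVP, comes to 32.6 kcal/mol at B3LYP-D3(BJ)/def2-SVP, 40.2 kcal/mol at M06-2X/6-311+G(d,p), 42.2 kcal/mol at M06-2X/6-31G(d), 36.1 kcal/mol at PBE0-D3(BJ)/def2-TZVP and 39.9 kcal/mol at ωB97M-V/def2-TZVP.

B: Set against the level that made the geometries?

A: In electronic energy in the gas phase, the change from B3LYP-D3(BJ)/def2-SVP to PBE0-D3(BJ)/def2-TZVP//B3LYP-D3(BJ)/def2-SVP raises the barrier, counted from the reactant at its lowest located minimum, by 3.5 kcal/mol. Next, in electronic energy in the gas phase, the change from B3LYP-D3(BJ)/def2-SVP to M06-2X/6-311+G(d,p)//B3LYP-D3(BJ)/def2-SVP raises the barrier, counted from the reactant at its lowest located minimum, by 7.6 kcal/mol. Last, in electronic energy in the gas phase, the change from B3LYP-D3(BJ)/def2-SVP to M06-2X/6-31G(d)//B3LYP-D3(BJ)/def2-SVP raises the barrier, counted from the reactant at its lowest located minimum, by 9.6 kcal/mol.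

B: Where does the step lead?

A: The step has a reaction energy of -12.0 kcal/mol between the minima at the two ends of the path, in electronic energy at B3LYP-D3(BJ)/def2-SVP in the gas phase. It also has a reaction energy of -9.3 kcal/mol between the minima at the two ends of the path, in electronic energy at ωB97M-V/def2-TZVP//B3LYP-D3(BJ)/def2-SVP in the gas phase.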